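`CS(=O)(=O)[N:8]=[N+:5]=[N-:9].FC[C:6]#[CH:4]`

The azide nitrogen N8 carries a methylsulfonyl group, and the alkyne carbon C6 carries a fluoromethyl group. The other alkyne carbon, C4, holds a hydrogen, and N9 sits at the open end of the azide chain. The reaction as drawn is `CS(=O)(=O)[N:8]=[N+:5]=[N-:9].FC[C:6]#[CH:4]>>CS(=O)(=O)[n:8]1[n:5][n:9][cH:4][c:6]1CF`. As drawn, from left to right, this step is a 1,3-dipolar cycloaddition of an azide to an alkyne. Two bonds form, N8-C6 and N9-C4. The product has a five-membered ring, with the sulfonyl and fluoromethyl groups on neighbouring ring atoms.

The forecaster reasoned that trading one pi bond of the alkyne and one of the azide for two new sigma bonds and a ring should be strongly downhill. It expected the two side groups to change that balance only slightly. The forecaster reasoned that the sulfonyl group would make the azide electron-poor and speed the addition. The forecaster thought that the fluoromethyl group would also draw electrons from the alkyne, so the orbital match would be only moderate. It expected some added cost from the two groups standing next to each other across the forming N8-C6 bond.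

Now for real energies. The setting, unless another is named: electronic energy, ωB97M-V/def2-TZVP//B3LYP-D3(BJ)/def2-SVP, the gas phase, with a barrier measured from the separated molecules. The calculation gives a barrier of 17.9 kcal/mol above the separated molecules, in electronic energy at ωB97M-V/def2-TZVP//B3LYP-D3(BJ)/def2-SVP in the gas phase. For the height of this climb, the blind forecast of 25.0 kcal/mol for the barrier in electronic energy above the separated molecules at ωB97M-V/def2-TZVP//B3LYP-D3(BJ)/def2-SVP in the gas phase proved 7.1 kcal/mol too high.

Zero-point energy is the vibrational energy that a molecule keeps even at the bottom of its well. That term leaves a barrier of 18.9 kcal/mol above the separated molecules, in electronic energy with zero-point energy at ωB97M-V/def2-TZVP//B3LYP-D3(BJ)/def2-SVP in the gas phase. Enthalpy comes next, with a barrier of 18.4 kcal/mol above the separated molecules, in enthalpy at ωB97M-V/def2-TZVP//B3LYP-D3(BJ)/def2-SVP in the gas phase. Moving on to free energy, the harmonic treatment yields a barrier of 31.8 kcal/mol above the separated molecules, in free energy (harmonic, 1 atm) at ωB97M-V/def2-TZVP//B3LYP-D3(BJ)/def2-SVP in the gas phase. Handling the low modes after Grimme yields a barrier of 32.2 kcal/mol above the separated molecules, in free energy (low modes after Grimme, 1 atm) at ωB97M-V/def2-TZVP//B3LYP-D3(BJ)/def2-SVP in the gas phase. A change of standard state then gives a barrier of 29.9 kcal/mol above the separated molecules, in free energy (harmonic, 1 M) at ωB97M-V/def2-TZVP//B3LYP-D3(BJ)/def2-SVP in the gas phase and a barrier of 30.3 kcal/mol above the separated molecules, in free energy (low modes after Grimme, 1 M) at ωB97M-V/def2-TZVP//B3LYP-D3(BJ)/def2-SVP in the gas phase.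

So far every count began at the separated molecules. The two partners can also meet first in a complex, and that offers another place to start. From there the calculation has a barrier of 23.4 kcal/mol above the complex of the two partners, in electronic energy at ωB97M-V/def2-TZVP//B3LYP-D3(BJ)/def2-SVP in the gas phase. The same start in free energy carries a barrier of 25.4 kcal/mol above the complex of the two partners, in free energy (low modes after Grimme, 1 atm) at ωB97M-V/def2-TZVP//B3LYP-D3(BJ)/def2-SVP in the gas phase. Counted from the complex of the two partners the barrier in electronic energy at B3LYP-D3(BJ)/def2-SVP in the gas phase is 9.9 kcal/mol higher than counted from the separated molecules. The depth of the complex is no sharp number here: in a double-zeta basis close partners borrow each other's basis functions, and that lowers both the complex and the transition state by a few kcal/mol against the separated molecules.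

Now to where the step leads. The path ends with a -61.4 kcal/mol reaction energy between the minima at the two ends of the path, in electronic energy at ωB97M-V/def2-TZVP//B3LYP-D3(BJ)/def2-SVP in the gas phase. The geometry method shows a -60.5 kcal/mol reaction energy between the minima at the two ends of the path, in electronic energy at B3LYP-D3(BJ)/def2-SVP in the gas phase. Next comes a -66.9 kcal/mol reaction energy between the separate, relaxed molecules of the two sides, in electronic energy at ωB97M-V/def2-TZVP//B3LYP-D3(BJ)/def2-SVP in the gas phase. The blind forecast of -52.0 kcal/mol for the reaction energy in electronic energy between the separate, relaxed molecules of the two sides at ωB97M-V/def2-TZVP//B3LYP-D3(BJ)/def2-SVP in the gas phase proved 14.9 kcal/mol too high.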